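Start with the drawings: `Cl[C:7]([CH:2]=[CH2:1])=[CH2:9].Fc1ccc(C[CH:5]=[O:8])cc1>>Fc1ccc(C[C@@H:5]2[CH2:1][CH:2]=[C:7](Cl)[CH2:9][O:8]2)cc1` for the chloro member and `FC(F)(F)[C:7]([CH:2]=[CH2:1])=[CH2:9].Fc1ccc(C[CH:5]=[O:8])cc1>>Fc1ccc(C[C@@H:5]2[CH2:1][CH:2]=[C:7](C(F)(F)F)[CH2:9][O:8]2)cc1` for the trifluoromethyl member. Same aldehyde in both, `[O:8]=[CH:5]Cc1ccc(F)cc1`, with the fluorobenzyl group on the carbonyl carbon C5. C1 and C9 are the two methylene ends of the diene. C1-C5 and C9-O8 form, and a ring of six atoms closes. The group that varies sits on C7, next to C9, and C7 forms neither new bond. One change, then, on a carbon beside a reacting atom.

From the structures, the forecaster reasoned that electron flow from the diene into the carbonyl would carry this reaction. It expected anything that drains the diene to raise the barrier. The forecaster thought the trifluoromethyl group would pull purely by induction and give nothing back to the pi system. The forecaster argued that chlorine would return lone-pair density to the pi system and offset much of its own withdrawal. The forecaster thought the trifluoromethyl group beside C9 would also hinder the approach of that carbon to O8. On both counts the forecaster expected the chloro member to have the lower barrier. The forecaster guessed a figure for the gap as well, reasoning from a group that would act on a conjugated carbon outside the forming bonds.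

What follows is electronic energy at ωB97M-V/def2-TZVP on geometries from B3LYP-D3(BJ)/def2-SVP in the gas phase, with each barrier counted from the separated molecules, wherever nothing else is named. Each member's transition state is the exo one; the endo paths are not compared here. Now the order of the two barriers. The blind forecast that the chloro member would have the lower barrier does not hold: the barrier in electronic energy above the separated molecules at ωB97M-V/def2-TZVP//B3LYP-D3(BJ)/def2-SVP in the gas phase for the chloro member, 26.3 kcal/mol, is higher than that for the trifluoromethyl member, 23.0 kcal/mol. Written as one difference, the barrier in electronic energy above the separated molecules at ωB97M-V/def2-TZVP//B3LYP-D3(BJ)/def2-SVP in the gas phase of the trifluoromethyl member lies 3.3 kcal/mol below that of the chloro member. For the size of the gap, the blind forecast of 2.5 kcal/mol for the gap by which the chloro member would lie below the other, both barriers taken in electronic energy above the separated molecules at ωB97M-V/def2-TZVP//B3LYP-D3(BJ)/def2-SVP in the gas phase, came out 5.8 kcal/mol too large.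

Next, each transition state. The group stands beside C9. The bond to ask about is C9-O8, then C1-C5. The bond orders are of Wiberg's kind, in the IAO basis, at B3LYP-D3(BJ)/def2-SVP. Setting the two members side by side, the two members are about the same in the mean share of their change in bond order that the two forming bonds have made, the share of its change in bond order that C1-C5 has made, the share of its change in bond order that C9-O8 has made and the synchronicity, all at the transition state. As for the place on the path, the transition state is central in both members.

Where the step ends: the reaction energy in electronic energy between the separate, relaxed molecules of the two sides at ωB97M-V/def2-TZVP//B3LYP-D3(BJ)/def2-SVP in the gas phase for the chloro member, -29.1 kcal/mol, is higher than that for the trifluoromethyl member, -30.9 kcal/mol.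

Last, the geometry's own level: the barrier in electronic energy above the separated molecules at B3LYP-D3(BJ)/def2-SVP in the gas phase for the trifluoromethyl member, 17.1 kcal/mol, is lower than that for the chloro member, 20.1 kcal/mol.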